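`C[c:6]1[n:5][n:10][cH:4][n:7][n:1]1.C1CC1[CH:9]=[CH2:8]`

Look at the drawn structures with me. `C[c:6]1[n:5][n:10][cH:4][n:7][n:1]1` is a six-membered ring of four nitrogens and two carbons. Of those two carbons, C6 carries a methyl group and C4 carries a hydrogen. Its partner in both reactions is an alkene with a bare methylene end, C8, and a single group on the other alkene carbon, C9. In `C1CC1[CH:9]=[CH2:8]` that group is a cyclopropyl ring, attached through carbon. In `COC(=O)O[CH:9]=[CH2:8]` it is a methoxycarbonyloxy group, attached through oxygen. Everything else is identical.

Where does the change sit, relative to the reacting atoms? Follow the cyclopropyl case: `C[c:6]1[n:5][n:10][cH:4][n:7][n:1]1.C1CC1[CH:9]=[CH2:8]>>C[C@@:6]12[N:5]=[N:10][C@@H:4]([N:7]=[N:1]1)[CH2:8][C@H:9]2C1CC1`. You can see that C6-C9 forms and C4-C8 forms, and C9 is one of the atoms that takes a new bond. The varied group therefore stands directly on a reacting atom.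

That leaves you with some open questions. What does the swap do to the barrier? What happens at C9 in the transition state, and at C8? How far have the new bonds come?

Start with the barrier. What follows is electronic energy at ωB97M-V/def2-TZVP on geometries from B3LYP-D3(BJ)/def2-SVP in the gas phase wherever nothing else is named, with each barrier counted from the separated molecules. Set the two alkenes side by side, and from the cyclopropyl member to the methoxycarbonyloxy member the barrier in electronic energy above the separated molecules at ωB97M-V/def2-TZVP//B3LYP-D3(BJ)/def2-SVP in the gas phase goes up by 4.3 kcal/mol, from 14.2 kcal/mol to 18.5 kcal/mol.

Now open up each transition state. Bond orders are Wiberg bond orders in the IAO basis and charges are IAO charges, at B3LYP-D3(BJ)/def2-SVP. The group sits on C9. The bond to ask about is C6-C9, and then C4-C8 at the methylene end. How far has each of them come in the two members, and what charge do the ring carbons carry? The two members are about the same in the share of its change in bond order that C6-C9 has made, the share of its change in bond order that C4-C8 has made, the charge on C6 and the charge on C4, all at the transition state.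

Next, turn to the alkene carbons. At C9, the atom that carries the group, the charge on C9 at the transition state of the cyclopropyl member, -0.09 e, is more negative than that at the transition state of the methoxycarbonyloxy member, 0.07 e. And what about the methylene end? At C8, one bond away from the group, the charge on C8 at the transition state of the cyclopropyl member, -0.27 e, is more positive than that at the transition state of the methoxycarbonyloxy member, -0.30 e.

Where does the step end? In both products, C9-C8 drops to a single bond, while N1-N7 and N5-N10 rise to double bonds, and the new two-carbon link bridges C4 and C6. For the whole step, the reaction energy in electronic energy between the separate, relaxed molecules of the two sides at ωB97M-V/def2-TZVP//B3LYP-D3(BJ)/def2-SVP in the gas phase for the methoxycarbonyloxy member, -24.6 kcal/mol, is higher than that for the cyclopropyl member, -25.9 kcal/mol.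

Finally, you can read the barrier pair again from the method that gave the geometries: the barrier in electronic energy above the separated molecules at B3LYP-D3(BJ)/def2-SVP in the gas phase for the methoxycarbonyloxy member, 12.8 kcal/mol, is higher than that for the cyclopropyl member, 10.0 kcal/mol.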